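`CO[C:8]1=[C:3]([Si](C)(C)C)[CH2:9][N:2]=[N:6][CH2:7]1`

Reading the drawing as a synthetic chemist, I start with the groups around the reacting atoms: the methoxy group sits on C8, next to the methylene carbon C7, and the trimethylsilyl group sits on C3, next to the methylene carbon C9. The step as drawn is `CO[C:8]1=[C:3]([Si](C)(C)C)[CH2:9][N:2]=[N:6][CH2:7]1>>CO[C:8]([C:3]([Si](C)(C)C)=[CH2:9])=[CH2:7].[N:2]#[N:6]`. As drawn, from left to right, this step is a retro-Diels-Alder loss of dinitrogen from a 3,6-dihydropyridazine to a diene. The left side is a single molecule, `CO[C:8]1=[C:3]([Si](C)(C)C)[CH2:9][N:2]=[N:6][CH2:7]1`, a six-membered ring. Its two nitrogens, N2 and N6, are joined by a double bond, and a second double bond joins C8 to C3. The right side holds two molecules: the open-chain diene `[CH2:7]=[C:8](OC)[C:3](=[CH2:9])[Si](C)(C)C` and dinitrogen, `[N:2]#[N:6]`. Two bonds break, C9-N2 and C7-N6, each a single bond between a methylene carbon and a nitrogen of the ring. No bond appears between atoms that were unbonded on the left; what is new on the right is a change of order between atoms already joined. C9-C3 rises to a double bond, and C8-C7 rises to a double bond. C3-C8 drops to a single bond. N6-N2 rises to a triple bond. On the diene, C7 and C9 are the two methylene ends, while C8 with its methoxy group and C3 with its trimethylsilyl group are the two inner carbons. Energies, geometries and harmonic frequencies alike come from B3LYP-D3(BJ)/def2-SVP, gas phase; each reaction energy is the difference between the separate, relaxed molecules of the two sides: what the product side has, less what the reactant side has; throughout this class one molecule becomes two; 298.15 K, every species an ideal gas at 1 atm. A correction of -14.1 kcal/mol leads from this step's reaction energy of -31.8 kcal/mol in electronic energy to -45.9 kcal/mol in free energy. The entropy term alone comes to -11.6 kcal/mol: two molecules move and turn freely where one did, and what was vibration is now free motion; the rest of the correction, -2.5 kcal/mol, is zero-point energy and thermal enthalpy. Whatever the class, over 8,144 computed steps in which one molecule becomes two, the largest with 24 non-hydrogen atoms, the corrections centre on a median of -15.1 kcal/mol, with four in five between -17.1 kcal/mol and -13.3 kcal/mol; a step of an unknown class can go by this: take 15.1 kcal/mol off its electronic reaction energy, give or take 2.0 kcal/mol. The margin is too narrow for some kinds of splitting, though, which take off about 18 kcal/mol. -14.8 kcal/mol is the median correction of 345 counted steps of this one class; four in five of them lie from -15.4 kcal/mol to -14.1 kcal/mol; this step's own correction lies at the upper end of that range. The class's rule gives a further step's reaction energy in free energy as its electronic reaction energy less 14.8 kcal/mol, give or take 0.7 kcal/mol, that range's farthest reach from its median; both margins are on the correction between the two kinds of energy, neither on the level's own error. For this step the count of molecules alone leads to -46.9 kcal/mol, the calculation to -45.9 kcal/mol: a gap of 1.0 kcal/mol, inside the count's margin of 2.0 kcal/mol. By the class's median, -31.8 kcal/mol less 14.8 kcal/mol, the estimate for this step is -46.6 kcal/mol: a gap of 0.7 kcal/mol to the computed -45.9 kcal/mol, inside the class's margin of 0.7 kcal/mol; on this step the class's rule is the closer of the two. B3LYP-D3(BJ)/def2-SVP puts this step's electronic reaction energy too high: on the same geometries ωB97M-V/def2-TZVP gives -37.7 kcal/mol.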